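Which groups sit on or next to the reacting atoms of `CC(C)O[C@@H:8]1[CH:4]=[CH:7][CH2:3][S:9]1(=O)=O>>CC(C)O/[CH:8]=[CH:4]/[CH:7]=[CH2:3].O=[S:9]=O`?

As drawn, from left to right, this step is a cheletropic loss of sulfur dioxide from a 3-sulfolene to a diene.

C8 bears an isopropoxy group through its oxygen, one hydrogen, the sulfur S9 and the alkene carbon C4. It is the one stereocentre of the reactant. S9 bears two oxo groups and is bonded to C8 and C3. C3 is a methylene carbon that stands between S9 and C7. C4 and C7 each bear one hydrogen, and the ring's double bond joins them.

What does the ring of the reactant contain? Five atoms make it up: S9, C8, C4, C7 and C3, in that order around the ring. Sulfur is its one heteroatom, and the isopropoxy group stays outside it, attached at C8.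

Which bonds change? Two bonds break, C8-S9 and C3-S9, and these are the two links of S9 to carbon. C8-C4 rises to a double bond. C7-C3 rises to a double bond. C4-C7 drops to a single bond.

What comes out of the ring opening? S9 leaves with both of its oxygens as `O=S=O`, now bonded to no carbon. The other product, `[CH2:3]=[CH:7]/[CH:4]=[CH:8]/OC(C)C`, is an open chain of four carbons, drawn as the trans isomer at C8-C4. C8 now bears the isopropoxy group and one hydrogen and is a stereocentre no longer. C3 is a methylene end with its two hydrogens.

Geometries from B3LYP-D3(BJ)/def2-SVP; on them electronic energies in the gas phase, barriers from the reactant at its lowest located minimum.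

From B3LYP/def2-SVP to B3LYP-D3(BJ)/def2-SVP this step's barrier goes from 11.5 kcal/mol to 11.8 kcal/mol: by +0.3 kcal/mol.

Of its class 477 steps are computed alike: for them that move has a median of 0.0 kcal/mol, and eight of ten lie between -1.0 kcal/mol and +1.1 kcal/mol: this step lies inside that span.

The class's median move, 0.0 kcal/mol, is small: what counts on a next step of this class computed alike is the allowance: the barrier at B3LYP/def2-SVP with the median added came within 1.1 kcal/mol of the barrier at B3LYP-D3(BJ)/def2-SVP in eight of ten or more of these steps.

Tried on this step: 11.5 kcal/mol expected, 11.8 kcal/mol found at B3LYP-D3(BJ)/def2-SVP: off by 0.3 kcal/mol, inside the allowance. This step's barrier is better taken from ωB97M-V/def2-TZVP, which on the same geometries gives 24.6 kcal/mol.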